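For the step `COC(OC)/[CH:3]=[CH:6]/[CH2:5][O:7][C:2](C(Cl)(Cl)Cl)=[NH:1]>>COC(OC)[C@H:3]([CH:6]=[CH2:5])[NH:1][C:2](C(Cl)(Cl)Cl)=[O:7]`, which bonds have to be made and broken, what stands at the reacting atoms, and what does the calculation give for this step and for a further one of its class?

N1-C3 has to be made and O7-C5 has to be broken. As drawn, from left to right, this step is a [3,3]-sigmatropic rearrangement of an allylic imidate to an amide (the Overman type).

The reactant, `COC(/[CH:3]=[CH:6]/[CH2:5][O:7][C:2](=[NH:1])C(Cl)(Cl)Cl)OC`, is an allylic trichloroacetimidate. Its C2 carries a trichloromethyl group, a double bond to N1 and a single bond to O7, and N1 bears one hydrogen. O7 is joined to C5, a methylene carbon, and C5 is joined to C6. C6 and C3 are the two carbons of a double bond, each with one hydrogen. The remaining substituent on C3 is a dimethoxymethyl group, whose central carbon bears two methoxy groups.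

The product, `[CH2:5]=[CH:6][C@H:3]([NH:1][C:2](=[O:7])C(Cl)(Cl)Cl)C(OC)OC`, is a trichloroacetamide. Its N1 is bonded to C3 and C2 and bears one hydrogen. C2 is the carbonyl carbon, with O7 as its oxygen and the trichloromethyl group as its remaining substituent. C3 is a stereocentre as drawn, bonded to N1, the dimethoxymethyl group, C6 and one hydrogen. C6 and C5 make up a vinyl group, with C5 as its terminal methylene carbon. In the drawing, C2-O7 rises to a double bond and N1-C2 drops to a single bond. On the carbon side, C5-C6 rises to a double bond and C6-C3 drops to a single bond.

One set of geometries, optimised at B3LYP-D3(BJ)/def2-SVP, serves both levels; electronic energies in the gas phase are used throughout; by reaction energy is meant the difference between the reactant and the product, each at its lowest located minimum. This step's reaction energy reads -22.6 kcal/mol at B3LYP-D3(BJ)/def2-SVP and -19.6 kcal/mol at B3LYP-D3(BJ)/def2-TZVP; the shift is +3.0 kcal/mol. Over 279 counted steps of this class, the same change of level shifts the reaction energy by +1.6 kcal/mol in the median, by +0.6 kcal/mol to +2.5 kcal/mol in eight of ten; among those counted, this step lies over that span. Given a further step of the class, add 1.6 kcal/mol to the value at B3LYP-D3(BJ)/def2-SVP, and the result estimates its reaction energy at B3LYP-D3(BJ)/def2-TZVP, with a margin of 1.0 kcal/mol (how far the span above reaches from its median); such a margin covers the move from one level to the other and says nothing of the error left at the second. Applied to this step, the rule turns -22.6 kcal/mol into -21.0 kcal/mol (plus 1.6 kcal/mol); at B3LYP-D3(BJ)/def2-TZVP the calculation gives -19.6 kcal/mol, a gap of 1.4 kcal/mol, outside the margin.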